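One look at the drawn step starts the reasoning: `N[N:2]([C:9](=O)O)[CH2:1]N>>N/[N:2]=[CH:1]/N.O=[CH:9]O`. The forecaster pictured a single concerted fragmentation. It reasoned that C1 would give up H1 as a hydride to C9 as N2-C9 broke.

What do the structures themselves settle? C1 carries H1, an amino group and N2. N2 carries C1, C9 and a second amino group. C9 is the carbon of a carboxyl group, with one doubly bonded oxygen and one hydroxyl oxygen. C1-H1 breaks, N2-C9 breaks and C9-H1 forms, and C1-N2 rises to a double bond. The two fragments are `N/[CH:1]=[N:2]/N` and `O=[CH:9]O`. At the transition state the reacting atoms C1, N2, C9 and H1 form a ring of four atoms.

What would such a ring cost? The forecaster reasoned that H1 would have to travel a bent path over N2. It judged that orbital overlap along that path would be poor beside a six-center process. In the forecaster's view this ring was the main source of the barrier.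

What would help the step along? Loss of H1 from C1 should be eased by the two nitrogen substituents on C1. The forecaster argued that their lone pairs would stabilize the positive character developing on C1. It thought that the lone pair on N2 would also weaken N2-C9 by pushing toward the forming double bond. C9 was thought to be a reluctant hydride acceptor, since its two oxygens should deactivate it. The forecaster balanced this help against the four-atom ring to reach its figure for the barrier.

What would the saddle point look like? The forecaster pictured H1 roughly midway between C1 and C9. C9-H1 should still be clearly stretched beyond a finished bond. N2-C9 should be stretched substantially and still unbroken. The forecaster concluded that making and breaking would be balanced and that the transition state would be central.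

How high is the climb? Energies here follow one convention: barriers are counted from the minimum at the reactant end of the path; unless something else is named they are given in electronic energy, in the gas phase, at ωB97M-V/def2-TZVP//B3LYP-D3(BJ)/def2-SVP. Between the two ends of the path the calculation places a reaction energy of 8.7 kcal/mol in electronic energy between the minima at the two ends of the path at ωB97M-V/def2-TZVP//B3LYP-D3(BJ)/def2-SVP in the gas phase. For the saddle point, the barrier in electronic energy above the minimum at the reactant end of the path in the gas phase, always with the saddle point and the minima on both sides as optimised at B3LYP-D3(BJ)/def2-SVP, comes to 74.5 kcal/mol at B3LYP-D3(BJ)/def2-SVP, 77.6 kcal/mol at M06-2X/def2-TZVP and 76.0 kcal/mol at ωB97M-V/def2-TZVP. The blind forecast of 48.0 kcal/mol for the barrier in electronic energy above the minimum at the reactant end of the path at ωB97M-V/def2-TZVP//B3LYP-D3(BJ)/def2-SVP in the gas phase came out 28.0 kcal/mol too low.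

Where does H1 stand at the saddle point? The finished bond comes out with a C9-H1 distance of 1.11 Å at the product end of the path, and the optimised saddle point has a C9-H1 distance of 1.33 Å at the transition state. The forecast of 1.45 Å for C9-H1 came out 0.12 Å too long. On the other side of H1 the path starts with a C1-H1 distance of 1.10 Å at the reactant end of the path and reaches a C1-H1 distance of 1.71 Å at the transition state. C9-H1 at the transition state, 1.33 Å, is shorter than C1-H1, 1.71 Å. H1 thus stands closer to C9 than in the forecaster's picture, which had it roughly midway.

What of the bond to the carboxyl carbon? The computed path starts with an N2-C9 distance of 1.37 Å at the reactant end of the path and arrives at an N2-C9 distance of 1.53 Å at the transition state. The forecast of 1.85 Å for N2-C9 came out 0.32 Å too long.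

How does charge sit on the reacting atoms? By bond order is meant the Wiberg bond order in the IAO basis, by charge the IAO charge, at B3LYP-D3(BJ)/def2-SVP. For the travelling atom the computed values are H1 with a charge of 0.12 e at the reactant end of the path and H1 with a charge of -0.05 e at the transition state. The atom it leaves comes with C1 with a charge of -0.03 e at the reactant end of the path and C1 with a charge of 0.20 e at the transition state.

How far has each bond come at the saddle point? The computed structure has a C9-H1 bond order of 0.56, a C1-H1 bond order of 0.24 and an N2-C9 bond order of 0.80. Alongside these stands a C1-N2 bond order of 1.09. C9-H1 stands at 62% of its change in bond order. C1-H1 stands at 74% of its change in bond order, and N2-C9 stands at 31% of its change in bond order. C9-H1 is further along than N2-C9 at the transition state, and at the transition state, N2-C9 is less advanced than C1-H1. On average the three forming and breaking bonds stand at 56% of their change in bond order at the transition state. The blind forecast that the transition state would be central holds: the saddle point is central.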